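Exam question: follow the reaction `Brc1ccc([NH2+:5][BH3-:6])cc1.C/[CH:4]=[N:1]/C>>Brc1ccc([NH:5][BH2:6])cc1.C[CH2:4][NH:1]C` along its path from the reactant end to the product end, and say which bonds change, where the transition state lies and how the changes are ordered.

Two bonds have to be made, H5-N1 and H6-C4, and two have to be broken, H5-N5 and B6-H6. H5 moves from N5 to N1, and H6 moves from B6 to C4. The step drawn here, read from left to right, is a transfer of two hydrogens from an amine borane to an imine.

In `[BH3-:6][NH2+:5]c1ccc(Br)cc1`, N5 is bonded to the bromophenyl ring, to B6 and to two hydrogens, of which H5 is one, and it carries a formal positive charge. B6 holds H6 and two other hydrogens and carries a formal negative charge. In `C/[CH:4]=[N:1]/C`, C4 bears a methyl group and one hydrogen, N1 bears a methyl group, and C4-N1 is drawn as a double bond. The two hydrogens go to the two atoms of this double bond, so C4-N1 drops to a single bond in `CCNC`. In `[BH2:6][NH:5]c1ccc(Br)cc1`, B6 keeps its bond to N5 and two hydrogens, and N5 keeps the ring and one hydrogen.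

What has to be settled is the height of the barrier, the place of the transition state and the sequence of the four changes. Bond orders are Wiberg bond orders in the IAO basis. Unless something else is named, an energy here is an electronic energy at B3LYP-D3(BJ)/def2-SVP in the gas phase, and a barrier is counted from the complex of the two partners.

Look at H5, with its bonds H5-N5 and H5-N1, and at H6, with its bonds B6-H6 and H6-C4. At 2% of the stretch of the path in which the bonds change the electronic energy at B3LYP-D3(BJ)/def2-SVP in the gas phase is 8.4 kcal/mol above the complex of the two partners, with H5-N1 at 1.57 Å (bond order 0.20), H6-C4 at 2.37 Å (0.01), H5-N5 at 1.08 Å (0.68), B6-H6 at 1.22 Å (0.96).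

Where does the transition state lie? The transition state comes at 31% of the stretch of the path in which the bonds change. How high does it stand? The calculation gives a barrier in electronic energy above the complex of the two partners at B3LYP-D3(BJ)/def2-SVP in the gas phase that comes to 17.6 kcal/mol. Beside it stands a barrier in electronic energy above the complex of the two partners at ωB97M-V/def2-TZVP//B3LYP-D3(BJ)/def2-SVP in the gas phase that comes to 20.7 kcal/mol. How far have the four forming and breaking bonds come at that point? The four forming and breaking bonds have made 41% of their change in bond order at the transition state, on average: by that measure (under 40% early, over 60% late) it is central; where it lies on the way, in per cent of the stretch, is another measure. Which of the two new bonds has come further there? At the transition state, H5-N1 is further along than H6-C4.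

Do the bonds change together or one after the other? Along the path H6-C4 lags behind H5-N1, and along the path H5-N5 changes before B6-H6. Where along the stretch does each new bond reach half of its change? H5-N1 reaches half of its change at 20% of the stretch of the path in which the bonds change, and H6-C4 reaches half of its change at 65% of that stretch. And each breaking bond? H5-N5 reaches half of its change at 20% of that stretch, and B6-H6 reaches half of its change at 62% of that stretch.

Now turn to H6 and its bonds B6-H6 and H6-C4, and read the former H5 on N1 beside them. At 75% of the stretch of the path in which the bonds change the electronic energy at B3LYP-D3(BJ)/def2-SVP in the gas phase is 1.1 kcal/mol below the complex of the two partners, with H5-N1 at 1.02 Å (bond order 0.86), H6-C4 at 1.29 Å (0.69), H5-N5 at 1.97 Å (0.04), B6-H6 at 1.70 Å (0.23). The point at 75% of that stretch is not the path's end: its energy stands 21.3 kcal/mol above the minimum at the product end of the path. The calculation assigns the step a -22.4 kcal/mol reaction energy in electronic energy between the minima at the two ends of the path at B3LYP-D3(BJ)/def2-SVP in the gas phase.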